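Let us begin at the reactant end of the path and read the structures as drawn, atom by atom: `Fc1ccc([N:9]=[N+:8]=[N-:7])cc1.CO/[CH:1]=[CH:4]/C=O>>CO[C@H:1]1[N:7]=[N:8][N:9](c2ccc(F)cc2)[C@@H:4]1C=O`. On the left you have a benzene ring with fluorine on one carbon and, on the carbon across from it, a chain of three nitrogens. N9 is the atom bonded to the ring, N8 is the middle atom with a formal plus charge, and N7 is the outer atom with a formal minus charge. Next to that molecule stands an alkene. C1 carries the methoxy group, C4 carries the aldehyde group, and C4-C1 is drawn as a double bond. Behind the arrow you find a ring of five atoms: C1, N7, N8, N9 and C4.

As drawn, from left to right, this step is a 1,3-dipolar cycloaddition of an azide to an alkene.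

Now compare the two sides, label by label. N9-C4 is a new bond and N7-C1 is a new bond, so two bonds form and the five-membered ring closes. C4-C1 drops to a single bond. N9-N8 drops to a single bond as well. N7-N8 is drawn double on both sides. Check the substituents too: N9 keeps the benzene ring, C1 keeps the methoxy group, and C4 keeps the aldehyde group.

That is what the drawings tell you, and now we walk the path. You need two conventions for the walk. Here is the one for energies: unless the sentence names something else, read every energy as electronic energy at B3LYP-D3(BJ)/def2-SVP in the gas phase and every barrier as measured from the complex of the two partners. And here is the one for bonds: bond orders are Wiberg bond orders in the IAO basis and charges are IAO charges. The path runs in one stage.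

Where does the transition state lie? The transition state is reached at 48% of the stretch of the path in which the bonds change.

How far have the forming bonds come there, by bond order? The two forming bonds have made 40% of their change in bond order at the transition state, on average: by that measure (under 40% early, over 60% late) it is central; where it lies on the way, in per cent of the stretch, is another measure.

And how high is the climb to it? The calculation gives a 23.6 kcal/mol barrier above the complex of the two partners, in electronic energy at B3LYP-D3(BJ)/def2-SVP in the gas phase. Beside it stands a 27.7 kcal/mol barrier above the complex of the two partners, in electronic energy at ωB97M-V/def2-TZVP//B3LYP-D3(BJ)/def2-SVP in the gas phase.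

Now keep your eye on the labels. What do N9-C4 and N7-C1 measure at the next point we stop at? 50% of the way along the stretch of the path in which the bonds change, the electronic energy at B3LYP-D3(BJ)/def2-SVP in the gas phase lies 23.5 kcal/mol above the complex of the two partners; N9-C4 measures 2.07 Å (bond order 0.37), N7-C1 measures 2.01 Å (0.44).

And what do N9-C4 and N7-C1 measure at the point we stop at after that? 97% of the way along that stretch, the energy lies at -1.9 kcal/mol; N9-C4 measures 1.60 Å (bond order 0.87), N7-C1 measures 1.54 Å (0.91).

Mind you, the point at 97% of that stretch is not the path's end: its energy stands 9.4 kcal/mol above the minimum at the product end of the path. The step as a whole comes out at a -11.3 kcal/mol reaction energy between the minima at the two ends of the path, in electronic energy at B3LYP-D3(BJ)/def2-SVP in the gas phase.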